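Question: how high is the barrier when `[CH2:1]=[N+:8](C)[N-:5]C(C)=O` adds to `[CH2:9]=[CH:6]OC` to give `CO[C@@H]1CCN(C)N1C(C)=O`, and from where is it counted?

Start with the groups around the reacting atoms. C1 is a methylene end doubly bonded to N8, which carries a formal positive charge and a methyl group. N8 is joined to N5, which carries a formal negative charge and an acetyl group. In the other molecule C9 is a methylene end doubly bonded to C6, and C6 bears the methoxy group. C1-C9 forms and N5-C6 forms. The product holds a five-membered ring. C1-N8 drops to a single bond, and C9-C6 drops to a single bond. The sum is `CC(=O)[N-:5][N+:8](C)=[CH2:1].CO[CH:6]=[CH2:9]>>CO[C@H:6]1[N:5](C(C)=O)[N:8](C)[CH2:1][CH2:9]1`, and the shape of the transition state is endo.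

From the structures alone, the forecaster reasoned that the methoxy oxygen pushes electron density onto C9 and that C1 should be the end of the other molecule poorest in electrons. It reasoned that the acetyl group spreads the negative charge of N5 into the carbonyl group, which should take away some reactivity. The forecaster expected the methoxy group to steady positive charge growing on C6, so the climb should be easy. For the reaction energy the forecaster reasoned that two pi bonds are exchanged for two sigma bonds, and it expected the loss of charge delocalisation and of enol-ether conjugation to count against that.

Now the convention: what follows is electronic energy at ωB97M-V/def2-TZVP on geometries from B3LYP-D3(BJ)/def2-SVP in the gas phase wherever nothing else is named, with each barrier counted from the separated molecules. For this saddle point the calculation gives a barrier in electronic energy above the separated molecules at ωB97M-V/def2-TZVP//B3LYP-D3(BJ)/def2-SVP in the gas phase that comes to 10.9 kcal/mol. The blind forecast of 14.0 kcal/mol for the barrier in electronic energy above the separated molecules at ωB97M-V/def2-TZVP//B3LYP-D3(BJ)/def2-SVP in the gas phase was 3.1 kcal/mol too high. Across the whole step the two sides are separated by a -51.6 kcal/mol reaction energy in electronic energy between the separate, relaxed molecules of the two sides at ωB97M-V/def2-TZVP//B3LYP-D3(BJ)/def2-SVP in the gas phase. On that quantity, the blind forecast of -32.0 kcal/mol for the reaction energy in electronic energy between the separate, relaxed molecules of the two sides at ωB97M-V/def2-TZVP//B3LYP-D3(BJ)/def2-SVP in the gas phase was 19.6 kcal/mol too high.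

From where else can the count begin? The same saddle point also has a barrier in electronic energy above the complex of the two partners at ωB97M-V/def2-TZVP//B3LYP-D3(BJ)/def2-SVP in the gas phase that comes to 11.4 kcal/mol. At the level of the geometries, counted from the complex of the two partners the barrier in electronic energy at B3LYP-D3(BJ)/def2-SVP in the gas phase is 2.0 kcal/mol higher than counted from the separated molecules. The depth of the complex is no sharp number here: in a double-zeta basis close partners borrow each other's basis functions, and that lowers both the complex and the transition state by a few kcal/mol against the separated molecules.

Next the level is varied on fixed geometries: with the saddle point and the minima on both sides kept as optimised at B3LYP-D3(BJ)/def2-SVP, the barrier in electronic energy above the separated molecules in the gas phase comes to 5.2 kcal/mol at B3LYP-D3(BJ)/def2-SVP, 9.3 kcal/mol at M06-2X/6-311+G(d,p), 4.3 kcal/mol at PBE0-D3(BJ)/def2-SVP, 7.6 kcal/mol at ωB97X-D/def2-SVP and 10.9 kcal/mol at ωB97M-V/def2-TZVP. Against the geometry's own level, in electronic energy in the gas phase, the change from B3LYP-D3(BJ)/def2-SVP to M06-2X/6-311+G(d,p)//B3LYP-D3(BJ)/def2-SVP raises the barrier, counted from the separated molecules, by 4.1 kcal/mol. For the next functional, in electronic energy in the gas phase, the change from B3LYP-D3(BJ)/def2-SVP to ωB97X-D/def2-SVP//B3LYP-D3(BJ)/def2-SVP raises the barrier, counted from the separated molecules, by 2.4 kcal/mol. Likewise, in electronic energy in the gas phase, the change from B3LYP-D3(BJ)/def2-SVP to PBE0-D3(BJ)/def2-SVP//B3LYP-D3(BJ)/def2-SVP moves the barrier, counted from the separated molecules, by 0.8 kcal/mol, which counts as about the same.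

The medium comes at the end. Going from the gas phase to the SMD (solvation model based on density) continuum model of toluene at B3LYP-D3(BJ)/def2-SVP, in electronic energy, moves the barrier, counted from the separated molecules, by 0.1 kcal/mol, which counts as about the same. With the other model of that solvent, going from the gas phase to a conductor-like polarizable continuum model of toluene at B3LYP-D3(BJ)/def2-SVP, in electronic energy, moves the barrier, counted from the separated molecules, by 0.6 kcal/mol, which counts as about the same. Finally, going from the gas phase to the SMD (solvation model based on density) continuum model of acetonitrile at B3LYP-D3(BJ)/def2-SVP, in electronic energy, moves the barrier, counted from the separated molecules, by 0.5 kcal/mol, which counts as about the same.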